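The forecaster could see the structures of the two molecules, the bonds that change, the level of theory and the medium, and it could see no number of the calculation. The step drawn here, read from left to right, is a 1,3-dipolar cycloaddition of a nitrile imine to an alkyne. Partner A is `[CH:1]#[N+:7][NH-:3]`, which bears C1, N3 and N7, and partner B is `[CH:4]#[C:9]C1CC1`, which bears C4 and C9. In partner A, N7 stands between C1 and N3, so the chain of three atoms has a carbon at one end and a nitrogen at the other. In partner B, C9 carries the three-membered ring and C4 is the terminal carbon with its hydrogen. Two bonds form, C1-C9 and N3-C4, and they close the five-membered ring of the product, with the cyclopropyl group on C9.

The forecaster reasoned that C1 would be the more nucleophilic end of partner A. It expected C9 to be the more electrophilic carbon of partner B. With that pairing, C1-C9 should be the shorter of the two forming bonds at the transition state, and N3-C4 should stay somewhat longer. The forecaster argued that the barrier would be the price of bending: partner A would have to bend, and partner B would have to bend at both termini. The forecaster expected a strongly exothermic step because the product ring would form. It concluded that the transition state would be early.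

In the calculation the two partners pass through a saddle point with a single imaginary frequency of 409i cm-1. The path has a single stage. At the saddle point the reacting atoms form a ring of five atoms. The optimised structure has C1-C9 at 2.29 Å at the transition state. The forecast of 2.25 Å for C1-C9 came out 0.04 Å too short, which counts as a hit. On the nitrogen side the geometry shows N3-C4 at 2.42 Å: the forecast of 2.45 Å for N3-C4 came out 0.03 Å too long, which counts as a hit. The product minimum has C1-C9 at 1.42 Å at the product end of the path and N3-C4 at 1.36 Å. Of the stretching of the two forming bonds in the imaginary mode, C1-C9 makes up 67%.

Charges are IAO charges and bond orders are Wiberg bond orders in the IAO basis, at B3LYP-D3(BJ)/def2-SVP. By this measure the saddle point has a bond order of 0.24 for C1-C9 at the transition state and a bond order of 0.21 for N3-C4. The three bonds inside the partners stand at a bond order of 1.49 for N7-N3, a bond order of 2.12 for C1-N7 and a bond order of 2.60 for C9-C4. C1-C9 and N3-C4 are about equally far along at the transition state. The two forming bonds have made 17% of their change in bond order on average at the transition state. The blind forecast that the transition state would be early holds: this is an early transition state.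

The remaining question is the energy of the step. Barriers are counted from the complex of the two partners; unless something else is named they are given in electronic energy, in the gas phase, at ωB97M-V/def2-TZVP//B3LYP-D3(BJ)/def2-SVP. Across the whole step the calculation gives a reaction energy in electronic energy between the minima at the two ends of the path at ωB97M-V/def2-TZVP//B3LYP-D3(BJ)/def2-SVP in the gas phase that comes to -105.9 kcal/mol. The energy of the saddle point divides into the distortion of each partner and the interaction between them. The 11.1 kcal/mol of electronic energy to distort partner A, the 6.1 kcal/mol of electronic energy to distort partner B and the electronic interaction energy of -9.2 kcal/mol between them add up to the barrier of 8.0 kcal/mol in electronic energy above the separated molecules at B3LYP-D3(BJ)/def2-SVP in the gas phase. The electronic distortion energy of partner B at B3LYP-D3(BJ)/def2-SVP in the gas phase, 6.1 kcal/mol, is smaller than that of partner A, 11.1 kcal/mol. On the orbital side, the gap from the HOMO of partner B to the LUMO of partner A at B3LYP-D3(BJ)/def2-SVP, 6.2 eV, is smaller than the gap from the HOMO of partner A to the LUMO of partner B at B3LYP-D3(BJ)/def2-SVP, 7.4 eV. The height of the step itself comes out as a barrier of 13.6 kcal/mol in electronic energy above the complex of the two partners at ωB97M-V/def2-TZVP//B3LYP-D3(BJ)/def2-SVP in the gas phase. The blind forecast of 14.0 kcal/mol for the barrier in electronic energy above the complex of the two partners at ωB97M-V/def2-TZVP//B3LYP-D3(BJ)/def2-SVP in the gas phase came out 0.4 kcal/mol too high, which counts as a hit.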